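`C[C:9](=[O:7])[O:4][C@H:6](C(F)(F)F)[CH2:2][N+](=O)[O-]>>C[C:9]([OH:7])=[O:4].O=[N+]([O-])/[CH:2]=[CH:6]/C(F)(F)F`

`CC(C)(C)[C@H:6]([O:4][C:9](C)=[O:7])[CH2:2][N+](=O)[O-]>>C[C:9]([OH:7])=[O:4].CC(C)(C)/[CH:6]=[CH:2]/[N+](=O)[O-]`

Each of the two reactions drawn here, read from left to right, is an ester pyrolysis (syn elimination of an acid from a carboxylic or carbonic ester).

Same in both the trifluoromethyl member and the tert-butyl member: an acetate ester, with C9 as its carbonyl carbon, O7 as its carbonyl oxygen, and O4 as the ester oxygen linking C9 to C6. C6 carries one hydrogen and is bonded to C2, a methylene carbon bearing the nitro group. H2 is one of the two hydrogens on C2. In both reactions H2-O7 forms, while H2-C2 and C6-O4 break. The reacting atoms H2, O7, C9, O4, C6 and C2 form a ring of six atoms at the transition state. C2-C6 rises to a double bond, O4-C9 rises to a double bond, and C9-O7 drops to a single bond. The one group that is changed sits on C6, directly on a reacting atom, the one that gives up O4: a trifluoromethyl group in the trifluoromethyl member (top reaction), a tert-butyl group in the tert-butyl member (bottom reaction). Each reaction gives two products: acetic acid, with the former H2 on O7, and a trans nitroalkene, with the changed group still on C6.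

Gaps of 1.0 kcal/mol or less are left uncalled; the barriers are given in electronic energy, in the gas phase; the two barriers have the same kind of zero: the reactant at its lowest located minimum; the geometries come from B3LYP-D3(BJ)/def2-SVP for both levels.

The trifluoromethyl member comes to a barrier of 40.1 kcal/mol at B3LYP-D3(BJ)/def2-SVP, the tert-butyl member to one of 36.7 kcal/mol, a gap of 3.4 kcal/mol with the tert-butyl member as the lower.

At B3LYP-D3(BJ)/def2-TZVP, the trifluoromethyl member has a barrier of 39.9 kcal/mol and the tert-butyl member one of 36.7 kcal/mol: the tert-butyl member has the lower barrier, by 3.2 kcal/mol.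

With the change of level the trifluoromethyl member's barrier moves by -0.2 kcal/mol and the tert-butyl member's by 0.0 kcal/mol; the gap between the two, counted as the tert-butyl member's barrier less the trifluoromethyl member's, changes from -3.4 kcal/mol to -3.2 kcal/mol, by 0.2 kcal/mol.

Across 204 counted pairs of 220 reactions in this class, 1.0 kcal/mol is the median size of a barrier's move and 0.5 kcal/mol that of a gap's; eight of ten gaps move by 1.2 kcal/mol or less; where the gap is called at B3LYP-D3(BJ)/def2-SVP, in 146 pairs, the order holds at B3LYP-D3(BJ)/def2-TZVP in 132, turns in none and is too close to call in 14; this pair is one of those counted.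

With a further pair of the class in view, the estimate of the gap at B3LYP-D3(BJ)/def2-TZVP is the gap at B3LYP-D3(BJ)/def2-SVP, to within 1.2 kcal/mol in eight cases of ten; a single barrier is another matter: its median move, 1.0 kcal/mol, is at least twice the gap's, 0.5 kcal/mol; how true either level is lies outside these numbers.

This pair's own move of the gap, 0.2 kcal/mol, lies within the 1.2 kcal/mol that covers eight cases of ten; the tert-butyl member has the lower barrier at B3LYP-D3(BJ)/def2-SVP and at B3LYP-D3(BJ)/def2-TZVP alike: the order holds.

How often such an estimate holds was counted on some computed cases of the class; for further cases it may hold less often.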